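The nitrogen-centred partner `C/[N+:3]([CH2-:2])=[CH:6]/C` has two carbon ends at N3. C2 is a bare methylene end with two hydrogens and a formal negative charge, while C6 carries a methyl group and one hydrogen. N3 bears a further methyl group and a formal positive charge. The alkyne `C1COC(C[C:7]#[CH:5])O1` has the triple bond C7-C5. C5 is its terminal carbon with one hydrogen, and C7 is the internal carbon. C7 carries a methylene group, which links it to a five-membered ring holding two oxygen atoms; this whole substituent is called the arm here.

Two bonds form between these partners, and a five-membered nitrogen ring closes. The carbon ends can pair in two ways, and each pairing is a path of its own. The path called substituted carbon at substituted carbon is `C/[N+:3]([CH2-:2])=[CH:6]/C.C1COC(C[C:7]#[CH:5])O1>>C[N:3]1[CH2:2][CH:5]=[C:7](CC2OCCO2)[C@H:6]1C`. Its new bonds are C6-C7 and C2-C5, and its product is `C[C@@H]1C(CC2OCCO2)=CCN1C`. The path called substituted carbon at unsubstituted carbon is `C/[N+:3]([CH2-:2])=[CH:6]/C.C1COC(C[C:7]#[CH:5])O1>>C[N:3]1[CH2:2][C:7](CC2OCCO2)=[CH:5][C@@H:6]1C`. Its new bonds are C6-C5 and C2-C7, and its product is `C[C@H:6]1[CH:5]=[C:7](CC2OCCO2)[CH2:2][N:3]1C`. In both products C6-N3 drops to a single bond, and C5 and C7 remain joined by a double bond.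

The forecaster reasoned that the methyl group on C6 and the arm on C7 would be forced into the same region of space on the substituted carbon at substituted carbon path. On the other path each substituted atom should meet an unsubstituted one. The forecaster judged that an electronic match of C2 with C5 would be a small effect. The forecaster expected that the substituted carbon at unsubstituted carbon path would have the lower barrier.

The setting, unless another is named: electronic energy, ωB97M-V/def2-TZVP//B3LYP-D3(BJ)/def2-SVP, the gas phase, with a barrier measured from the separated molecules. The blind forecast that the substituted carbon at unsubstituted carbon path would have the lower barrier does not hold: the barrier in electronic energy above the separated molecules at ωB97M-V/def2-TZVP//B3LYP-D3(BJ)/def2-SVP in the gas phase on the substituted carbon at substituted carbon path, 2.4 kcal/mol, and that on the substituted carbon at unsubstituted carbon path, 2.9 kcal/mol, are about the same.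

The transition states come next. In the calculation each path has one transition state, in which the reacting atoms form a ring of five atoms. By bond order is meant the Wiberg bond order in the IAO basis, at B3LYP-D3(BJ)/def2-SVP.

Take the path that joins the methyl-bearing carbon to the arm-bearing carbon: C6-C7 at the transition state of the substituted carbon at substituted carbon path, 2.58 Å, is longer than C2-C5, 2.41 Å. In bond order, C6-C7 has covered 20% of the way to its product bond order at the transition state of the substituted carbon at substituted carbon path, and C2-C5 has covered 23% of the way to its product bond order. C2-C5 and C6-C7 are about equally far along at the transition state of the substituted carbon at substituted carbon path.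

The rival pairing has its own pair of distances: C6-C5 at the transition state of the substituted carbon at unsubstituted carbon path, 2.39 Å, is shorter than C2-C7, 2.62 Å. Measured by bond order, C6-C5 has covered 22% of the way to its product bond order at the transition state of the substituted carbon at unsubstituted carbon path, and C2-C7 has covered 20% of the way to its product bond order. At the transition state of the substituted carbon at unsubstituted carbon path, C6-C5 and C2-C7 are about equally far along.

The position along the path is common ground: the transition state is early in both paths.

The gap between the two barriers can now be stated. The barrier in electronic energy above the separated molecules at ωB97M-V/def2-TZVP//B3LYP-D3(BJ)/def2-SVP in the gas phase of the substituted carbon at unsubstituted carbon path and that of the substituted carbon at substituted carbon path lie 0.5 kcal/mol apart, which counts as about the same. The substituted carbon at substituted carbon path and the substituted carbon at unsubstituted carbon path lie too close to name a winner.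

A further pair of barriers comes from the method used for the geometries. The barrier in electronic energy above the separated molecules at B3LYP-D3(BJ)/def2-SVP in the gas phase on the substituted carbon at substituted carbon path, -1.0 kcal/mol, and that on the substituted carbon at unsubstituted carbon path, -0.4 kcal/mol, are about the same.

Last come the two products. The reaction energy in electronic energy between the separate, relaxed molecules of the two sides at ωB97M-V/def2-TZVP//B3LYP-D3(BJ)/def2-SVP in the gas phase on the substituted carbon at substituted carbon path, -86.1 kcal/mol, and that on the substituted carbon at unsubstituted carbon path, -86.6 kcal/mol, are about the same.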